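`CC(C)(C)O[C:6](=[CH2:1])[CH2:9][O:3][C:2]#[N:5]`

We start with what hangs on the reacting atoms. C6 carries a tert-butoxy group through its oxygen, and a double bond ties C6 to the methylene end C1. The other neighbour of C6 is the methylene carbon C9, which holds O3, and O3 bears the cyano group, with C2 triple-bonded to N5. We write the whole change on the board as `CC(C)(C)O[C:6](=[CH2:1])[CH2:9][O:3][C:2]#[N:5]>>CC(C)(C)O[C:6]([CH2:1][N:5]=[C:2]=[O:3])=[CH2:9]`. The step drawn here, read from left to right, is a [3,3]-sigmatropic rearrangement of an allylic cyanate or thiocyanate to an isocyanate or isothiocyanate.

Let us count along the chain: C1, C6, C9, O3, C2, N5. The two ends of that chain meet, so N5-C1 forms, and O3-C9 breaks in the same step. C6-C1 drops to a single bond, C9-C6 rises to a double bond, C2-N5 drops from a triple to a double bond and C2-O3 gains double-bond character.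

What would someone expect who sees only these structures? The forecaster reasoned that the isocyanate would be far more stable than the cyanate. It expected the tert-butoxy group on C6 to lower the barrier relative to a bare allyl cyanate. The forecaster argued that the strong exothermicity should place the transition state early. It reasoned that the tert-butoxy group should make bond breaking easier. The cyano nitrogen was thought to be a weak nucleophile at the outset, so O3-C9 should change before N5-C1. The forecaster pictured a single transition state on a path in one stage.

Now we walk the path. Unless the sentence names something else, read every energy as electronic energy at B3LYP-D3(BJ)/def2-SVP in the gas phase and every barrier as measured from the minimum at the reactant end of the path. The bond orders are of Wiberg's kind, in the IAO basis and the charges are IAO charges.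

We keep our eyes on two bonds, N5-C1 and O3-C9. 2% of the way along the stretch of the path in which the bonds change, the electronic energy at B3LYP-D3(BJ)/def2-SVP in the gas phase lies 9.3 kcal/mol above the minimum at the reactant end of the path; N5-C1 measures 2.77 Å (bond order 0.02), O3-C9 measures 1.57 Å (0.77).

Where on that stretch is the transition state? The transition state lies at 36% of the stretch of the path in which the bonds change.

And how high is it? The calculation gives a barrier of 24.0 kcal/mol at ωB97M-V/def2-TZVP//B3LYP-D3(BJ)/def2-SVP in the gas phase, in electronic energy, above the minimum at the reactant end of the path. Beside it stands a barrier of 19.3 kcal/mol at B3LYP-D3(BJ)/def2-SVP in the gas phase, in electronic energy, above the minimum at the reactant end of the path. The blind forecast of 20.0 kcal/mol for the barrier in electronic energy above the minimum at the reactant end of the path at B3LYP-D3(BJ)/def2-SVP in the gas phase lies 0.7 kcal/mol over the calculated value and counts as a hit.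

Now the sequence on the board: do O3-C9 and N5-C1 change together, or one after the other? The blind forecast that O3-C9 would change before N5-C1 along the path holds: along the path O3-C9 changes before N5-C1. O3-C9 is half changed at 27% of the stretch of the path in which the bonds change, and N5-C1 is half changed at 63% of that stretch. At the saddle point itself, O3-C9 is further along than N5-C1 at the transition state.

On the position of that saddle point, the blind forecast that the transition state would be early does not hold: judged by how far the bond changes have come at the transition state, 41% on average (under 40% early, over 60% late), the transition state is central; the per cent of the stretch says where it lies on the way, which is another measure. As for the overall shape of the profile, the blind forecast that the path would run in one stage holds: the path runs in one stage.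

Our marker now moves to the other side of the saddle, and we read N5-C1 and O3-C9 there. 51% of the way along the stretch of the path in which the bonds change, the electronic energy at B3LYP-D3(BJ)/def2-SVP in the gas phase lies 17.2 kcal/mol above the minimum at the reactant end of the path; N5-C1 measures 2.21 Å (bond order 0.34), O3-C9 measures 2.28 Å (0.18).

The point at 51% of that stretch is not the path's end: its energy stands 46.9 kcal/mol above the minimum at the product end of the path. The step shows a -29.7 kcal/mol reaction energy at B3LYP-D3(BJ)/def2-SVP in the gas phase, in electronic energy, between the minima at the two ends of the path.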